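What barrier does the step `c1coc(C[CH:6]=[O+:9][BH3-:4])c1>>c1coc(C[CH2:6][O:9][BH2:4])c1` have in two kinds of calculation on one set of geometries, and what is to be allowed for on a next step of its class?

On the left, B4 bears three hydrogens, H4 among them, and its fourth bond goes to O9; B4 carries a formal negative charge. O9 carries a formal positive charge and is doubly bonded to C6. C6 bears one hydrogen and a methylene group, and that methylene group joins it to a furan ring. The step drawn here, read from left to right, is a hydride shift from boron to carbon in the Lewis adduct of a borane and a carbonyl compound.

The left-hand structure is one molecule: an aldehyde and a borane already joined through O9, neutral overall as drawn. The furan ring has five ring atoms, one of them oxygen, and the methylene group stands on a ring carbon next to that oxygen. No bond of the ring changes, and no bond of the methylene group changes. B4 and C6 are both bonded to O9 and have no bond to each other, so H4 passes from one end of the chain B4, O9, C6 to the other. One bond forms and one breaks as drawn: H4-C6 forms and B4-H4 breaks. C6-O9 drops to a single bond. B4-O9 is drawn as a single bond on both sides, and O9 stays between C6 and B4. The other two hydrogens on B4 and the hydrogen on C6 keep their places.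

The product is a neutral alkoxyborane: C6 now bears two hydrogens and has four attached atoms, B4 has three attached atoms, and neither O9 nor B4 carries a formal charge.

Geometries from B3LYP-D3(BJ)/def2-SVP; on them electronic energies in the gas phase, barriers from the reactant at its lowest located minimum. This step's barrier reads 15.2 kcal/mol at B3LYP-D3(BJ)/def2-SVP and 14.3 kcal/mol at B3LYP-D3(BJ)/def2-TZVP, a move by -0.9 kcal/mol. The class's own record, 151 steps computed alike: a median move of -0.8 kcal/mol, eight of ten from -1.3 kcal/mol to -0.3 kcal/mol: this step lies inside that span. The barrier at B3LYP-D3(BJ)/def2-SVP with the class's median added came within 0.5 kcal/mol of the barrier at B3LYP-D3(BJ)/def2-TZVP in eight of ten or more of these steps: allow for as much on a next step of the class. On this step itself 15.2 kcal/mol with the median added gives 14.4 kcal/mol, 0.1 kcal/mol from the 14.3 kcal/mol at B3LYP-D3(BJ)/def2-TZVP: within that allowance; taken as it is, the barrier at B3LYP-D3(BJ)/def2-SVP misses that at B3LYP-D3(BJ)/def2-TZVP by 0.9 kcal/mol; this step is itself among the 151 steps counted.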